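In the reaction `C[C:9]1=[CH:2][CH2:1][S:3](=O)(=O)[CH2:7][CH:4]=[C:5]1C(F)F>>C/[C:9]([CH:2]=[CH2:1])=[C:5](\C(F)F)[CH:4]=[CH2:7].O=[S:3]=O`, the sulfur atom S3 bears two oxygen atoms and sits between two methylene carbons, C1 and C7, in a seven-membered ring. As drawn, from left to right, this step is a cheletropic loss of sulfur dioxide from a 2,7-dihydrothiepine 1,1-dioxide to a hexa-1,3,5-triene whose middle double bond is cis along the chain. In the triene that forms, the chain runs cis through the middle double bond, so the two other groups on that bond, one of them a methyl group, stand cis to each other; whether the bond is labelled E or Z depends only on the priority ranks of its groups. In the reactant, C1 is bonded to C2 and C7 to C4. Each of C2 and C4 bears one hydrogen atom and a double bond to a ring carbon: C2 to C9 and C4 to C5. C9 carries a methyl group, C5 carries a difluoromethyl group, and a single bond links C9 to C5. Along the path drawn, C1-S3 and C7-S3 break, and S3 departs with its two oxygen atoms as sulfur dioxide. The ring is gone from the organic product, an open chain whose ends are the methylene carbons C1 and C7. C1-C2 and C4-C7 each rise to a double bond, and C9-C5 rises to a double bond between the methyl-bearing and difluoromethyl-bearing carbons. C2-C9 and C5-C4 each drop to a single bond. Gas phase, electronic energies, barriers from the reactant at its lowest located minimum; the geometries come from B3LYP-D3(BJ)/def2-SVP. 21.9 kcal/mol at B3LYP/def2-SVP, 23.5 kcal/mol at B3LYP-D3(BJ)/def2-SVP: this step's barrier moves by +1.6 kcal/mol between the two. Computed alike, 137 steps of its class show a median move of +1.6 kcal/mol; eight of ten of those steps lie between +0.9 kcal/mol and +1.8 kcal/mol: this step lies inside that span. The barrier at B3LYP-D3(BJ)/def2-SVP of a next step computed alike is estimated by its barrier at B3LYP/def2-SVP with the class's median added, give or take 0.7 kcal/mol: no fewer than eight of ten counted steps lay within the allowance. If nothing is added, this step's barrier at B3LYP/def2-SVP is 1.6 kcal/mol off the one at B3LYP-D3(BJ)/def2-SVP; the sum comes to 23.5 kcal/mol with the median, 0.0 kcal/mol away: within the allowance. The 137 steps counted include this step. On the same geometries the more reliable ωB97M-V/def2-TZVP gives this step a barrier of 40.3 kcal/mol.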